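`C/[N:6]=[N:8]/[C:5](=O)[NH2:3]`

Student: What happens to the barrier of this amide-nitrogen shift when the methyl group on N6 is swapped for an amino group?

Tutor: Start with what the drawings show. In `C/[N:6]=[N:8]/[C:5](=O)[NH2:3]` the amide nitrogen N3 sits on the carbonyl carbon C5, C5 is bonded to N8, and N8 is doubly bonded to N6. The product is `C[N:6]([N:8]=[C:5]=O)[NH2:3]`. N3-N6 forms and C5-N3 breaks, and the reacting atoms form a ring of four atoms at the transition state. The second reactant, `N/[N:6]=[N:8]/[C:5]([NH2:3])=O`, carries an amino group where the other carries methyl. That group stands directly on N6, an atom that takes on a new bond.

A forecaster who saw only the structures reasoned that an amino lone pair on N6 would delocalise into the azo unit and toward the carbonyl group. It reasoned that this would stabilise the reactant, and that the part given up as N6 becomes three-coordinate would have to be paid for. It also expected the adjacent lone pairs in a chain of three linked nitrogens to weaken the forming bond. The forecaster thought that methyl would bring neither penalty. It therefore expected the methyl member to have the lower barrier, with a moderate gap.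

A word on conventions: what follows is electronic energy at ωB97M-V/def2-TZVP on geometries from B3LYP-D3(BJ)/def2-SVP in the gas phase wherever nothing else is named, with each barrier counted from the minimum at the reactant end of the path. On the ordering of the two members, the blind forecast that the methyl member would have the lower barrier does not hold: the barrier in electronic energy above the minimum at the reactant end of the path at ωB97M-V/def2-TZVP//B3LYP-D3(BJ)/def2-SVP in the gas phase for the amino member, 66.1 kcal/mol, is lower than that for the methyl member, 68.8 kcal/mol. Stated as a difference, the barrier in electronic energy above the minimum at the reactant end of the path at ωB97M-V/def2-TZVP//B3LYP-D3(BJ)/def2-SVP in the gas phase of the amino member lies 2.7 kcal/mol below that of the methyl member. As to its size, the blind forecast of 3.0 kcal/mol for the gap by which the methyl member would lie below the other, both barriers taken in electronic energy above the minimum at the reactant end of the path at ωB97M-V/def2-TZVP//B3LYP-D3(BJ)/def2-SVP in the gas phase, came out 5.7 kcal/mol too large.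

Now the two transition states, one bond at a time. The changed group stands on N6. The bond to ask about next is N3-N6, and in the optimised structures N3-N6 at the transition state of the amino member, 1.69 Å, is shorter than that bond at the transition state of the methyl member, 1.85 Å. For the bond that N3 gives up, C5-N3 at the transition state of the methyl member, 1.57 Å, is shorter than that bond at the transition state of the amino member, 1.71 Å.

How far have these bonds come? Here the bond orders are of Wiberg's kind, in the IAO basis, at B3LYP-D3(BJ)/def2-SVP. By that count, the mean share of their change in bond order that the two forming and breaking bonds have made at the transition state of the methyl member, 48%, is smaller than that at the transition state of the amino member, 62%. On the position along the path, the transition state of the methyl member is central, and the transition state of the amino member is late. As for how evenly the two bonds change, the synchronicity at the transition state of the amino member, 0.84, is larger than that at the transition state of the methyl member, 0.77.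

Then the end of the step: the reaction energy in electronic energy between the minima at the two ends of the path at ωB97M-V/def2-TZVP//B3LYP-D3(BJ)/def2-SVP in the gas phase for the methyl member, 30.4 kcal/mol, is lower than that for the amino member, 45.8 kcal/mol.

Which distance at the transition state goes with the barrier in this pair?

In this pair the lower barrier in electronic energy above the minimum at the reactant end of the path at ωB97M-V/def2-TZVP//B3LYP-D3(BJ)/def2-SVP in the gas phase goes with the longer C5-N3 distance at the transition state.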